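Which bonds form and which break? You can take the answer straight off the drawing, `C/[N:4]=[CH:9]/[C:7](C)(O)[C:3](C)=O>>C[N:4]([C:3](C)=O)/[CH:9]=[C:7](\C)O`. Here N4-C3 forms and C3-C7 breaks. Both of these bonds end at C3, the carbonyl carbon of an acetyl group. Alongside them C7-C9 rises to a double bond and N4-C9 drops to a single bond.

Now look at what the molecule is. The reactant `C/[N:4]=[CH:9]/[C:7](C)(O)[C:3](C)=O` is an imine: N4 carries a methyl group and is doubly bonded to C9, which holds one hydrogen. C9 is joined to C7, a carbon with four different neighbours: C9 itself, a methyl group, a hydroxyl group and the acetyl carbon C3. C3 has its own methyl group and its carbonyl oxygen, and it keeps them throughout. The acetyl group leaves C7 and lands on N4. In the product `C[N:4]([C:3](C)=O)/[CH:9]=[C:7](\C)O` the nitrogen N4 has three carbon neighbours: its methyl group, C3 and C9. You now have an amide where you had a ketone and an imine. C7 and C9 share a double bond, and C7 still bears its hydroxyl group and its methyl group, which makes this end of the product an enol. At the saddle point the reacting atoms N4, C9, C7 and C3 form a ring of four atoms.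

Now the other drawing, `C/[C:11](N)=[C:13](/O)[CH:12]=[O:8]>>C[C@H:11](N)[C:13](O)=[C:12]=[O:8]`. Here C11-H12 forms and C12-H12 breaks. One hydrogen atom, H12, changes its carbon partner. C13-C12 rises to a double bond and C13-C11 drops to a single bond. The reactant `C/[C:11](N)=[C:13](/O)[CH:12]=[O:8]` has a carbon-carbon double bond between C11 and C13. C11 carries a methyl group and an amino group. C13 carries a hydroxyl group and a formyl group, whose carbon is C12, whose hydrogen is H12 and whose oxygen is O8. In the product `C[C@H:11](N)[C:13](O)=[C:12]=[O:8]` the former H12 is bonded to C11, which has become a carbon with four single bonds: to its methyl group, to the amino nitrogen, to C13 and to the former H12. C12 has given up its one hydrogen and is drawn with two double bonds, one to C13 and one to O8. That is a ketene, with the hydroxyl group still on C13. O8 is doubly bonded to C12 on both sides of the arrow. At the saddle point four of the five named atoms, C11, C13, C12 and H12, form a ring, and O8 stands outside it.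

Put the two drawings next to each other. In each, something travels from one end of a chain of three atoms to the other end, and the double bond of that chain moves over by one position. In each, four atoms close a ring at the saddle point. In each, a hydroxyl group stays where it was and ends on a carbon of the new double bond. Now the contrasts. In the first reaction the travelling group is an acetyl group and it ends on nitrogen; in the second it is a hydrogen atom and it ends on carbon. The first reaction trades a ketone and an imine for an amide and an enol; the second trades an aldehyde for a ketene and leaves a saturated carbon bearing the amino group. The two molecules also differ in their size and in the groups they bear, and the drawings show you that plainly.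

Now read the two lists of bonds side by side: one or more of the bonds that form or break in the second reaction end at a hydrogen atom, in the first reaction none does; both start from one molecule and end as one. Each barrier is counted from the minimum at the reactant end of the path; all stand at ωB97M-V/def2-TZVP on geometries from B3LYP-D3(BJ)/def2-SVP in the gas phase. A frequency calculation at B3LYP-D3(BJ)/def2-SVP gives the zero-point and thermal terms; the temperature is 298.15 K. The first reaction's barrier in kcal/mol: electronic energy 66.0; with zero-point energy 64.4; enthalpy 64.4; free energy (harmonic, 1 atm) 64.7; free energy (low modes after Grimme, 1 M) 64.5. For the second reaction, in kcal/mol: 69.6 in electronic energy, 65.8 with zero-point energy, 65.7 as an enthalpy, 66.1 as a free energy (harmonic, 1 atm), 66.0 as a free energy (low modes after Grimme, 1 M). Moving the standard state from 1 atm to 1 M leaves both free-energy barriers as they are: in each reaction one species goes in and one saddle point comes out. What is left of the last step once the standard state is set aside, -0.2 in the first reaction and -0.1 kcal/mol in the second, is the low modes' treatment after Grimme.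

For the acetyl shift and the hydrogen shift as a pair, the second reaction's barrier is the higher in both: by 3.6 kcal/mol in electronic energy and by 1.5 kcal/mol in free energy (low modes after Grimme, 1 M), a gap narrower by 2.1 kcal/mol. How does the acetyl shift stand among its relatives? -1.6 kcal/mol is the first reaction's zero-point step; the 2,894 reactions from one molecule with no hydrogen among the atoms whose bonds form or break, whose changing bonds close a ring of four, have a median of -1.9, with the first tenth at -3.3 and the last at -0.8 kcal/mol: it lies between the two tenths. For the shift of H12 from C12 to C11, -3.8 kcal/mol is the second reaction's zero-point step; the 830 reactions from one molecule, where a hydrogen goes from carbon to carbon, have a median of -3.7, with the first tenth at -5.2 and the last at -2.7 kcal/mol: it lies between the two tenths. Acetyl group against hydrogen atom: adding zero-point energy moves the second reaction's barrier by -3.8 and the first reaction's by -1.6 kcal/mol: the second reaction's step is the lower by 2.2 kcal/mol. Count the bonds to hydrogen off the two reactants as drawn, and keep your counts at hand: above 2,500 cm-1 the first reaction has eleven modes in the reactant and eleven at the saddle point, the second seven and six; in both the first count equals the number of bonds to hydrogen atoms. The bond C12-H12 breaks in the second reaction, and of the two zero-point steps the modes above 2,500 cm-1 give -0.1 in the first reaction and -4.1 kcal/mol in the second, 4.0 kcal/mol apart, the lower in the second reaction; all other modes together give -1.5 in the first and +0.3 kcal/mol in the second. Put the acetyl shift beside the hydrogen shift: as in 79 of 100 pairs of this kind, the reaction with a hydrogen among the atoms whose bonds form or break has the lower zero-point step. In the second reaction the bond to hydrogen that is being broken has lost its stiff stretch at the saddle point: that motion has become the way over the barrier; half a quantum of a stretch near 3,000 cm-1, some 4 kcal/mol, is no longer there to be paid.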